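How high is this barrier? I start from the drawing. `[RhH2+:1]<-1<-2(<-[OH]C)(<-[CH2:3]=[CH:4]2Cn2ccc(c2)N2C[C@H](CO)OC2=O)<-[P:5](CCC[P:2]1(C)C)(C)C>>[RhH+:1]<-1(<-[P:2](CCC[P:5]1(C)C)(C)C)([C@@H:4](Cn1cc(N2C(O[C@H](C2)CO)=O)cc1)[CH3:3])<-[OH]C` Energies and geometries stem from OrbMol v2, which is a neural network potential. Arrows mark atoms through which ligands lend electrons to the metal, and neighbouring carbons with arrows are held side-on as one unit. Now I count what sits on Rh1. The ligands on Rh1 at the start include bis(dimethylphosphino)propane and methanol. Rh1 also holds H1, a second hydride and the side-on C3-C4 unit. C4 carries a methylene link to the nitrogen of a pyrrole ring, and that ring bears an oxazolidinone ring with a hydroxymethyl arm. The change drawn is an insertion of an alkene into one rhodium-hydrogen bond of a cationic dihydride. The whole bears one positive charge, and no counterion was included. The alkene starts lined up with the bond from Rh1 to H1, so no turn is in the barrier. This is one step of the cycle, from a complex treated as formed.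

The blind forecaster, given the drawing, the kind of step and a note on the starting form but no number, reasoned that H1 lay beside the bound alkene and already faced C3, which left little to reorganise. It judged the cationic rhodium dihydride electron-poor, with the alkene only weakly back-bonded and its pi electrons polarised, which readied terminal C3 to take the hydride. It noted that this transfer left the metal on the more substituted C4, a secondary alkyl costing a little steric strain, while the methyl groups on P2 and P5 offered little crowding and the chelate could flex. It kept methanol as a weak spectator donor that might help steady the unsaturated product. It took insertions of this type to have low barriers and settled on a low figure. It weighed a strong new carbon-hydrogen bond and a metal-carbon bond against the lost metal-hydrogen bond, the lost hold on the alkene and an unsaturated centre, partly repaired by an agostic contact or the pi cloud of the pyrrole, and it called the step moderately downhill. It placed the saddle point fairly early, with H1 still tightly held by the metal and its bond to Rh1 only somewhat stretched.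

Now I turn to the calculation. OrbMol v2 aims to copy ωB97M-V/def2-TZVPD, and a small network trained at this level on similar steps corrected the electronic energies. Electronic energies include no zero-point energy, while a hydrogen moves in this step. Numbers mean gas-phase electronic energy, counted from the starting minimum. The path passes through a saddle point 3.3 kcal/mol above the start. The barrier rests on one starting conformer. On the barrier the forecaster gave 7.0 kcal/mol, which is 3.7 kcal/mol too high. The step ends 3.8 kcal/mol below its start. The guess for end minus start, -8.0 kcal/mol, was 4.2 kcal/mol too low.

Next I read the bonds. C3-H1 forms while Rh1-H1 and Rh1-C3 turn into an agostic contact. I follow H1 first. Rh1-H1 moves from 1.57 Å through 1.62 Å at the top of the barrier to 1.87 Å. The guess for Rh1-H1 at the saddle, 1.68 Å, came out 0.06 Å too long. Then I follow the carbons. Rh1-C3 stands at 2.24 Å at the top of the barrier, against 2.27 Å in the starting form and 2.33 Å in the final form. C4-C3 runs from 1.37 Å in the starting form to 1.42 Å at the top of the barrier and to 1.50 Å in the final form. Rh1-C4 goes from 2.15 Å at the top of the barrier to 2.06 Å in the final form. In the final form C3-H1 is 1.18 Å. No length is given for C3-H1 at the saddle point, where the method is less sure. The drawing leaves it out, but at the end H1 and C3 are still held by Rh1, an agostic contact. I finish with the phosphorus atoms. At the top of the barrier Rh1-P5 comes to 2.33 Å; it is 2.39 Å in the starting form and 2.23 Å in the final form. At the top of the barrier Rh1-P2 stands at 2.31 Å; it is 2.27 Å in the starting form and 2.36 Å in the final form. Forms with the ligands rearranged were not computed.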